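`C/[C:9](=[CH:3]/[C:7](C(F)(F)F)=[O:8])[O:6][C:4](=O)c1ccccc1F`

Read off the drawing, C9 carries a methyl group and C7 a trifluoromethyl group, while C3, the carbon between them, carries a hydrogen. The remaining group at the reacting atoms is a fluorobenzoyl group: C4 is its carbonyl carbon, bonded to a benzene ring that has fluorine on the ring carbon next to the one bearing C4.

The reactant is `C/[C:9](=[CH:3]/[C:7](C(F)(F)F)=[O:8])[O:6][C:4](=O)c1ccccc1F`. In this molecule C9 is an alkene carbon, and O6 links it to C4, which makes O6 the single-bonded oxygen of an ester. C7 is a ketone carbon with O8 as its carbonyl oxygen. The chain of C9, C3 and C7 thus has an oxygen at each end, and only O6 bears the fluorobenzoyl group.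

What happens is a transfer of that group from one oxygen to the other: the new bond O8-C4 forms and O6-C4 breaks. Along the chain, the double bonds change places: C7-C3 rises to a double bond, C9-O6 rises to a double bond, O8-C7 drops to a single bond and C3-C9 drops to a single bond. The ring, the fluorine and the carbonyl oxygen on C4 stay as drawn.

The product is `C[C:9](/[CH:3]=[C:7](/C(F)(F)F)[O:8][C:4](=O)c1ccccc1F)=[O:6]`, an isomer of the reactant. In it, the methyl group remains on C9, now a ketone carbon with O6 as its oxygen. The hydrogen remains on C3. The trifluoromethyl group remains on C7, now an alkene carbon that also bears O8. The fluorobenzoyl group is attached to O8 through C4. The ester oxygen of the reactant sits on the carbon bearing the methyl group; that of the product sits on the carbon bearing the trifluoromethyl group.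

A card of this reaction's class is counted over 35 reactions that we have computed ourselves, each with a path that joins its two ends; each is, as drawn, a 1,5-shift of an acyl group between the two oxygens of an enol ester of a 1,3-dicarbonyl compound; all of them start from an enol formate, acetate or other ester formed at the acetyl group of a 1,3-diketone, or an enol acetate formed at the formyl group of a 3-oxoaldehyde, and have 14 to 23 non-hydrogen atoms in all; this reaction, of which the same holds, is not among them. At ωB97M-V/def2-TZVP//B3LYP-D3(BJ)/def2-SVP in the gas phase, all energies are electronic; a barrier counts from the minimum at the reactant end of the path. On the card the middle eight tenths of the barriers run from 12.4 kcal/mol to 16.6 kcal/mol, around a median of 14.5 kcal/mol: that median is the estimate for this reaction. As an estimate for a member left out, the median of the others has a mean absolute error of 1.1 kcal/mol; for 77% of the members it lies within two kcal/mol. Calculated, this reaction's barrier is 16.1 kcal/mol. This barrier lies inside the span in which eight of ten of the card's barriers lie. The estimate is 1.6 kcal/mol too low; this miss is about as large as the card's mean error, 1.1 kcal/mol. At the saddle point, for O8-C4 the card's middle eight tenths run from 1.67 Å to 1.78 Å; the median of all, 1.75 Å, is the estimate; the calculated length, 1.76 Å, lies 0.01 Å from it; for O6-C4 the card's middle eight tenths run from 1.68 Å to 1.80 Å; the median of all, 1.76 Å, is the estimate; the calculated length, 1.77 Å, lies 0.01 Å from it. The saddle point is central, judged by how far the bond changes have come.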